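A: The forecaster could see the structures, the bonds that change, the level and the medium; it could see no number of the calculation. The step in front of it was this one: `C[C:9](=O)[C@@:1]1(C)[CH:2]=[CH:5][C:6](C)=[CH:4]1>>C[C:9](=O)[C@@H:2]1[C:1](C)=[CH:4][C:6](C)=[CH:5]1`. As drawn, from left to right, this step is a [1,5]-sigmatropic shift of an acyl group around a cyclopentadiene ring.

B: Read the drawing for me. What sits where on the left?

A: The ring has five carbons: C1, C2, C5, C6 and C4. C1 is saturated and carries a methyl group and an acetyl group, whose carbonyl carbon is C9. C6 carries the second methyl group. C2 is the ring neighbour of C1 and bears a hydrogen. The double bonds of the ring are C2-C5 and C6-C4.

B: And on the right?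

A: C9-C1 breaks and C9-C2 forms. The acetyl group now stands on C2, which keeps its hydrogen, and C1 keeps its methyl group. C1-C4 and C5-C6 rise to double bonds, and C2-C5 and C6-C4 drop to single bonds.

B: How did the forecaster get from that drawing to a barrier?

A: The forecaster reasoned that C9 could bridge the two ring carbons with its p-type orbital. It reasoned that the carbon-oxygen pi system would help to accommodate the electron density. The forecaster concluded that an acyl group should migrate with less trouble than an alkyl group or a hydrogen.

B: Did the methyl group on C1 enter into it?

A: The forecaster thought that C1 as a quaternary centre would destabilise the reactant. It reasoned that C9-C1 would already be weak and long. The forecaster expected the step to run downhill, with both methyl groups on the ring double bonds of the product. It concluded that a downhill step from a reactant pushed toward the transition state should keep the barrier down.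

B: What did that mean for the geometry?

A: The forecaster inferred that a downhill step should put the transition state toward the reactant. It expected both partial bonds to be stretched, with C9-C2 the longer of the two. The forecaster judged the transition state to be early.

B: On to the calculation. How high is the step?

A: What follows is electronic energy at B3LYP-D3(BJ)/def2-TZVP on geometries from B3LYP-D3(BJ)/def2-SVP in the gas phase wherever nothing else is named, with each barrier counted from the minimum at the reactant end of the path. Across the step the calculation finds a -2.7 kcal/mol reaction energy in electronic energy between the minima at the two ends of the path at B3LYP-D3(BJ)/def2-TZVP//B3LYP-D3(BJ)/def2-SVP in the gas phase. The climb to the saddle point comes out as a barrier of 23.9 kcal/mol in electronic energy above the minimum at the reactant end of the path at B3LYP-D3(BJ)/def2-TZVP//B3LYP-D3(BJ)/def2-SVP in the gas phase. The blind forecast of 17.0 kcal/mol for the barrier in electronic energy above the minimum at the reactant end of the path at B3LYP-D3(BJ)/def2-TZVP//B3LYP-D3(BJ)/def2-SVP in the gas phase lies 6.9 kcal/mol under the calculated value.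

B: What does the breaking bond look like on the way there?

A: The optimised structures have a C9-C1 distance of 1.55 Å at the reactant end of the path and a C9-C1 distance of 1.97 Å at the transition state. The forecast of 2.05 Å for C9-C1 is 0.08 Å longer than the calculated value and counts as a hit.

B: And the forming bond, C9-C2?

A: On this side the optimised structures have a C9-C2 distance of 1.54 Å at the product end of the path and a C9-C2 distance of 1.96 Å at the transition state. The forecast of 2.25 Å for C9-C2 is 0.29 Å longer than the calculated value. C9-C2 at the transition state, 1.96 Å, and C9-C1, 1.97 Å, are about the same.

B: What motion carries C9 across the ring edge?

A: The path has a single stage, and the saddle point has a single imaginary frequency of 541i cm-1. C9-C2 makes up 51% of the stretching of the two forming and breaking bonds in the imaginary mode, and C9-C1 makes up 49% of the stretching of the two forming and breaking bonds in the imaginary mode.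

B: What about the charges on the carbons involved?

A: Charges are IAO charges and bond orders are Wiberg bond orders in the IAO basis, at B3LYP-D3(BJ)/def2-SVP. The structures carry C9 with a charge of 0.39 e at the reactant end of the path and C9 with a charge of 0.39 e at the transition state. Beside these stand C2 with a charge of -0.16 e at the reactant end of the path and C2 with a charge of -0.16 e at the transition state.

B: How far have the bonds come at the saddle point?

A: The two partial bonds show a C9-C2 bond order of 0.39 and a C9-C1 bond order of 0.39. In the ring the saddle point has a C1-C4 bond order of 1.33 and a C5-C6 bond order of 1.39. Next to these come a C2-C5 bond order of 1.37 and a C6-C4 bond order of 1.42. C9-C2 has made 41% of its change in bond order, and C9-C1 has made 58% of its change in bond order. At the transition state, C9-C2 is less advanced than C9-C1. The pair carries a synchronicity of 0.82 at the transition state. On average the two forming and breaking bonds stand at 49% of their change in bond order at the transition state. The blind forecast that the transition state would be early does not hold: the saddle point is central.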